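`FC(F)(F)c1ccc([C:8](=[O:5])[N-:3][N+:6]#[C:7]c2ccccc2)cc1`

A phenyl group sits on C7 and a phenyl ring carrying a trifluoromethyl group sits on C8 in `FC(F)(F)c1ccc([C:8](=[O:5])[N-:3][N+:6]#[C:7]c2ccccc2)cc1>>FC(F)(F)c1ccc(-[c:8]2[o:5][c:7](-c3ccccc3)[n:6][n:3]2)cc1`. C8 is a carbonyl carbon with O5 as its oxygen, and it is bonded to N3, which carries the formal negative charge. N6, next to N3, carries the formal positive charge and is joined to C7 by a triple bond as drawn. The step drawn here, read from left to right, is a ring closure of an N-acyl nitrile imine to a 1,3,4-oxadiazole. O5 and C7 are the two atoms that must meet: C7-O5 is the one new bond, and it closes a five-membered ring made of C8, O5, C7, N6 and N3. In the same step C8-O5 drops to a single bond and N3-C8 rises to a double bond, while C7-N6 is drawn as a double bond in the ring. The saddle point and the minima on both sides were optimised at B3LYP-D3(BJ)/def2-SVP, and every other level named below is a single point on those geometries. How high is the barrier to this closure, and what reaction energy goes with it? How far do these numbers differ from level to level? For the numbers below, unless something else is named, an energy here is an electronic energy at B3LYP-D3(BJ)/def2-SVP in the gas phase, and a barrier is counted from the reactant at its lowest located minimum. The closure faces a 6.7 kcal/mol barrier in electronic energy above the reactant at its lowest located minimum at B3LYP-D3(BJ)/def2-SVP in the gas phase. The whole step carries a -31.4 kcal/mol reaction energy in electronic energy between the separate, relaxed molecules of the two sides at B3LYP-D3(BJ)/def2-SVP in the gas phase. Four single points come next, taken one level after another. The first assigns the closure a 6.0 kcal/mol barrier in electronic energy above the reactant at its lowest located minimum at B3LYP/6-31G(d)//B3LYP-D3(BJ)/def2-SVP in the gas phase. For the whole step it gives a -33.8 kcal/mol reaction energy in electronic energy between the separate, relaxed molecules of the two sides at B3LYP/6-31G(d)//B3LYP-D3(BJ)/def2-SVP in the gas phase. Going from B3LYP-D3(BJ)/def2-SVP to B3LYP/6-31G(d)//B3LYP-D3(BJ)/def2-SVP, in electronic energy in the gas phase, moves the barrier, counted from the reactant at its lowest located minimum, by 0.7 kcal/mol, which counts as about the same. The second single point assigns the closure a 7.2 kcal/mol barrier in electronic energy above the reactant at its lowest located minimum at PBE0-D3(BJ)/def2-SVP//B3LYP-D3(BJ)/def2-SVP in the gas phase. The whole step then carries a -35.7 kcal/mol reaction energy in electronic energy between the separate, relaxed molecules of the two sides at PBE0-D3(BJ)/def2-SVP//B3LYP-D3(BJ)/def2-SVP in the gas phase. Going from B3LYP-D3(BJ)/def2-SVP to PBE0-D3(BJ)/def2-SVP//B3LYP-D3(BJ)/def2-SVP, in electronic energy in the gas phase, moves the barrier, counted from the reactant at its lowest located minimum, by 0.5 kcal/mol, which counts as about the same. The third brings an 8.1 kcal/mol barrier in electronic energy above the reactant at its lowest located minimum at M06-2X/6-311+G(d,p)//B3LYP-D3(BJ)/def2-SVP in the gas phase. Its figure for the whole step is a -36.4 kcal/mol reaction energy in electronic energy between the separate, relaxed molecules of the two sides at M06-2X/6-311+G(d,p)//B3LYP-D3(BJ)/def2-SVP in the gas phase. Going from B3LYP-D3(BJ)/def2-SVP to M06-2X/6-311+G(d,p)//B3LYP-D3(BJ)/def2-SVP, in electronic energy in the gas phase, raises the barrier, counted from the reactant at its lowest located minimum, by 1.5 kcal/mol. The fourth single point brings a 5.4 kcal/mol barrier in electronic energy above the reactant at its lowest located minimum at ωB97M-V/def2-TZVP//B3LYP-D3(BJ)/def2-SVP in the gas phase. The ring closure there comes with a -39.7 kcal/mol reaction energy in electronic energy between the separate, relaxed molecules of the two sides at ωB97M-V/def2-TZVP//B3LYP-D3(BJ)/def2-SVP in the gas phase. Going from B3LYP-D3(BJ)/def2-SVP to ωB97M-V/def2-TZVP//B3LYP-D3(BJ)/def2-SVP, in electronic energy in the gas phase, lowers the barrier, counted from the reactant at its lowest located minimum, by 1.3 kcal/mol.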